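Take the bromo member, `CC/[CH:9]=[N+:4](/C)[CH2-:3].Br[C:5]#[CH:1]>>CC[C@@H:9]1[N:4](C)[CH2:3][CH:1]=[C:5]1Br`, and read the groups on its reacting atoms. In `[CH2-:3]/[N+:4](C)=[CH:9]\CC`, the molecule common to all four members, C9 bears an ethyl group and a hydrogen, N4 bears a methyl group and the positive charge, and C3 is a methylene end with the negative charge. C9 and C3 are both bonded to N4, and they are the two carbons that take up new bonds. The other molecule is an alkyne: C1 bears a hydrogen, and C5 bears the group that varies.

Which bonds change in every member? C9-C5 and C3-C1 form, and the reacting atoms make a ring of five atoms at the transition state. C9-N4 drops to a single bond, and C5-C1, drawn triple in the alkyne, is drawn double in the product. For the bromo member that product is `CC[C@H:9]1[C:5](Br)=[CH:1][CH2:3][N:4]1C`, a ring of five atoms with bromine on C5.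

What differs from member to member? The alkynes are `[CH:1]#[C:5]Br` for the bromo member, `[CH:1]#[C:5]OC` for the methoxy member, `[CH:1]#[C:5]SC` for the methylthio member and `[CH:1]#[C:5]OCC` for the ethoxy member. The group stands directly on a reacting atom, the carbon that bonds to C9. Sorted by the atom attached to C5, the members make three groups: bromine in the bromo member, sulfur in the methylthio member, and oxygen in the methoxy and ethoxy members. Those last two differ in the methyl or ethyl group on that oxygen alone.

How high is the climb in each case? Unless something else is named, an energy here is an electronic energy at ωB97M-V/def2-TZVP on geometries from B3LYP-D3(BJ)/def2-SVP in the gas phase, and a barrier is counted from the separated molecules. For these four alkynes, in rising order of the barrier in electronic energy above the separated molecules at ωB97M-V/def2-TZVP//B3LYP-D3(BJ)/def2-SVP in the gas phase: the methylthio member, -2.5 kcal/mol; the bromo member, -0.1 kcal/mol; the methoxy member, 1.2 kcal/mol, and the ethoxy member, 1.3 kcal/mol, about the same. That spread amounts to a range of 3.8 kcal/mol between the lowest and the highest value of the barrier in electronic energy above the separated molecules at ωB97M-V/def2-TZVP//B3LYP-D3(BJ)/def2-SVP in the gas phase in the series.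

Which other quantity changes along with these barriers? Start with the whole reaction, from the separate molecules to the ring. Across the members, in rising order of the reaction energy in electronic energy between the separate, relaxed molecules of the two sides at ωB97M-V/def2-TZVP//B3LYP-D3(BJ)/def2-SVP in the gas phase: the methoxy member, -97.5 kcal/mol, and the ethoxy member, -97.2 kcal/mol, about the same; the bromo member, -94.3 kcal/mol; the methylthio member, -89.0 kcal/mol.

Does the reaction energy go along with the barrier here?

Among the four members, in every pair that differs in both, the lower barrier in electronic energy above the separated molecules at ωB97M-V/def2-TZVP//B3LYP-D3(BJ)/def2-SVP in the gas phase goes with the higher reaction energy between the separate, relaxed molecules of the two sides.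

Next come the two forming bonds at the transition state. For the new bond on the varied carbon, in rising order of the length of C9-C5 at the transition state: the ethoxy member, 2.40 Å, and the methoxy member, 2.41 Å, about the same; the bromo member, 2.57 Å; the methylthio member, 2.62 Å.

Does the C9-C5 distance at the transition state go along with the barrier here?

Among the four members, in every pair that differs in both, the lower barrier in electronic energy above the separated molecules at ωB97M-V/def2-TZVP//B3LYP-D3(BJ)/def2-SVP in the gas phase goes with the longer C9-C5 distance at the transition state.

Then there is the other new bond. For its length, in rising order of the length of C3-C1 at the transition state: the methylthio member, 2.50 Å; the bromo member, 2.75 Å, and the ethoxy member, 2.75 Å, and the methoxy member, 2.77 Å, about the same. How do the two distances stand within a single member? Here the calculation sets two members side by side: C9-C5 at the transition state of the methylthio member, 2.62 Å, is longer than C3-C1, 2.50 Å, and C9-C5 at the transition state of the methoxy member, 2.41 Å, is shorter than C3-C1, 2.77 Å.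

Lengths are one measure of a forming bond, and bond orders are another. Bond orders are Wiberg bond orders in the IAO basis, at B3LYP-D3(BJ)/def2-SVP. Where on the path does the transition state stand? In the calculation, the transition state is early in all four members. How far have the new bonds come there? On average the two forming bonds stand at 14% of their change in bond order at the transition state of the methylthio member, and on average the two forming bonds stand at 13% of their change in bond order at the transition state of the bromo member. For the two members with oxygen on C5, on average the two forming bonds stand at 15% of their change in bond order at the transition state of the methoxy member, and on average the two forming bonds stand at 16% of their change in bond order at the transition state of the ethoxy member.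

How evenly do the two bonds change? The members with oxygen on C5 show a synchronicity of 0.89 at the transition state of the methoxy member and a synchronicity of 0.90 at the transition state of the ethoxy member. The other two show a synchronicity of 0.94 at the transition state of the bromo member and a synchronicity of 0.84 at the transition state of the methylthio member. For the pair of members set side by side above, the bond orders add one fact each: C3-C1 and C9-C5 are about equally far along at the transition state of the methylthio member, and at the transition state of the methoxy member, C9-C5 and C3-C1 are about equally far along.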